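`C[O:3][C@@:8]1(CC2CCCC2)[N:4]=[N:9]1`

The question is how high the barrier of this step comes out at three levels of theory, and how far the numbers differ from level to level. Two bonds have to break, C8-N4 and C8-N9, and none is drawn as forming. The step as drawn is `C[O:3][C@@:8]1(CC2CCCC2)[N:4]=[N:9]1>>C[O:3][C:8]CC1CCCC1.[N:4]#[N:9]`. As drawn, from left to right, this step is a loss of dinitrogen from a diazirine to a carbene.

In the reactant, C8, N4 and N9 make up a three-membered ring. C8 also carries the methoxy group through O3, and a cyclopentylmethyl group through its methylene carbon. N4-N9 is drawn double in the ring and triple in the product. Once both ring bonds to C8 are lost, that carbon is left with its two substituents as the carbene centre, and the two nitrogen atoms leave as a molecule of their own.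

Three things are open. How high is the saddle point above the reactant? What energy separates the two sides? How far do these numbers differ between levels?

The saddle point and the minima on both sides were optimised at B3LYP-D3(BJ)/def2-SVP. Two further levels are single points on those structures. Barriers are counted from the reactant at its lowest located minimum; unless something else is named they are given in electronic energy, in the gas phase, at B3LYP-D3(BJ)/def2-SVP.

For this step, the calculation gives a barrier of 28.1 kcal/mol in electronic energy above the reactant at its lowest located minimum at B3LYP-D3(BJ)/def2-SVP in the gas phase. Between the two sides of the step stands a reaction energy in electronic energy between the separate, relaxed molecules of the two sides at B3LYP-D3(BJ)/def2-SVP in the gas phase that comes to 4.6 kcal/mol.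

What does a single point at M06-2X/def2-TZVP make of the same saddle point? It yields a barrier of 31.8 kcal/mol in electronic energy above the reactant at its lowest located minimum at M06-2X/def2-TZVP//B3LYP-D3(BJ)/def2-SVP in the gas phase. For the two sides, the computed result is a reaction energy in electronic energy between the separate, relaxed molecules of the two sides at M06-2X/def2-TZVP//B3LYP-D3(BJ)/def2-SVP in the gas phase that comes to 1.0 kcal/mol. In electronic energy in the gas phase, the change from B3LYP-D3(BJ)/def2-SVP to M06-2X/def2-TZVP//B3LYP-D3(BJ)/def2-SVP raises the barrier, counted from the reactant at its lowest located minimum, by 3.7 kcal/mol.

The remaining level is ωB97X-D/6-311+G(d,p). Its single point on the saddle point brings a barrier of 31.3 kcal/mol in electronic energy above the reactant at its lowest located minimum at ωB97X-D/6-311+G(d,p)//B3LYP-D3(BJ)/def2-SVP in the gas phase. For the two sides, this single point has a reaction energy in electronic energy between the separate, relaxed molecules of the two sides at ωB97X-D/6-311+G(d,p)//B3LYP-D3(BJ)/def2-SVP in the gas phase that comes to 2.2 kcal/mol. In electronic energy in the gas phase, the change from B3LYP-D3(BJ)/def2-SVP to ωB97X-D/6-311+G(d,p)//B3LYP-D3(BJ)/def2-SVP raises the barrier, counted from the reactant at its lowest located minimum, by 3.2 kcal/mol.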